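`CC(=O)/[CH:2]=[N+:4](\C)[CH2-:8].C[Se][CH:6]=[CH2:9]>>C[Se][C@H:6]1[C@@H:2](C(C)=O)[N:4](C)[CH2:8][CH2:9]1`

`C=C/[CH:2]=[N+:4](\C)[CH2-:8].C[Se][CH:6]=[CH2:9]>>C=C[C@@H:2]1[N:4](C)[CH2:8][CH2:9][C@@H:6]1[Se]C`

The pair shown is made of two reactions of a single class: from left to right as drawn, a 1,3-dipolar cycloaddition of an azomethine ylide to an alkene each time.

The single change between the two structures is the group on C2: an acetyl group in the acetyl member, a vinyl group in the vinyl member. On the left-hand side of each reaction stand two molecules: the azomethine ylide, with C2 double-bonded to N4, a positive formal charge on N4 and a negative formal charge on C8, and the alkene, with C6 double-bonded to C9 and a methylseleno group on C6. On the right-hand side stands one molecule, a saturated ring of five atoms, C2, N4, C8, C9 and C6, with neither formal charge. The right-hand side has two bonds that the left-hand side lacks: C2-C6 forms and C8-C9 forms. No atom-to-atom connection is gone: C6-C9 drops to a single bond and C2-N4 drops to a single bond. The changed group sits directly on C2, an atom of the new bond C2-C6, on both sides of the reaction. It is joined to C2 through its carbonyl carbon in the acetyl member and through an alkene carbon in the vinyl member. On the right-hand side C2 is the ring carbon between N4 and C6, and the methylseleno group on C6 stands on the neighbouring ring atom.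

A reaction energy is, for both members, the difference between the separate, relaxed molecules of the two sides, left-hand side subtracted from right-hand side; the structures of reactants and products were optimised once, at B3LYP-D3(BJ)/def2-SVP, and both levels use them; only the level changes; the reaction energies stay electronic and in the gas phase; reaction energies are ranked with their signs, the more negative being the lower, and not ranked at 1.0 kcal/mol or less apart. The acetyl member has a reaction energy of -55.0 kcal/mol at M06-2X/def2-TZVP, the vinyl member one of -61.1 kcal/mol; the vinyl member's reaction energy is the lower of the two, by 6.1 kcal/mol. The reaction energies at ωB97M-V/def2-TZVP are -60.3 kcal/mol (the acetyl member) and -67.3 kcal/mol (the vinyl member): a difference of 7.0 kcal/mol, and the vinyl member lies lower. The difference, the vinyl member's reaction energy less the acetyl member's, is itself a reaction energy: that of a formal exchange, the vinyl member's reaction run forwards and the acetyl member's run backwards. From M06-2X/def2-TZVP to ωB97M-V/def2-TZVP, -5.3 kcal/mol is the shift of the acetyl member's reaction energy and -6.2 kcal/mol that of the vinyl member's; with its sign, the difference is -6.1 kcal/mol before and -7.0 kcal/mol after the change, 0.9 kcal/mol apart. The count for this class covers 381 pairs built from 354 reactions: 0.3 kcal/mol is the median size of a difference's change, 4.5 kcal/mol that of a reaction energy's shift; in eight pairs out of ten the change is 0.7 kcal/mol or less; 293 pairs can be ranked at M06-2X/def2-TZVP, and at ωB97M-V/def2-TZVP the ranking is unchanged in 272, reversed in none and lost, as too close, in 21; this pair is part of that count. In the case of one more pair from this class, the difference at M06-2X/def2-TZVP serves as the estimate at ωB97M-V/def2-TZVP, to within 0.7 kcal/mol eight times out of ten; in 272 of the 293 ranked pairs the lower member stays the same; single reaction energies are shifted at least twice as much, 4.5 kcal/mol against 0.3 kcal/mol in the median; the counts compare one setting with the other and give no verdict on either level. This pair's own difference changes by 0.9 kcal/mol between the two settings, outside the rule's 0.7 kcal/mol; at M06-2X/def2-TZVP as at ωB97M-V/def2-TZVP, the lower reaction energy belongs to the vinyl member.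

How often such an estimate holds was counted on some computed cases of the class; for further cases it may hold less often.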